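`c1ccc([C:1]#[N+:5][CH2-:7])cc1.c1cc([C:3]#[CH:8])ccn1`

What has to happen for the bonds C1-C8 and C7-C3 to exist, and does any bond have to break for them? Read the step as drawn, from left to right: `c1ccc([C:1]#[N+:5][CH2-:7])cc1.c1cc([C:3]#[CH:8])ccn1>>c1ccc([C:1]2=[N:5][CH2:7][C:3](c3ccncc3)=[CH:8]2)cc1`. The step drawn here, read from left to right, is a 1,3-dipolar cycloaddition of a nitrile ylide to an alkyne.

Go through it with me, atom by atom. Two bonds form: C1-C8 and C7-C3. And which bonds break? None outright, since every pair of atoms joined on the left stays joined on the right.

Start with the ylide, the left-hand molecule. Its reacting chain runs C1, N5, C7. C1 is joined to N5 by a triple bond, N5 carries a formal positive charge, and C7 carries a formal negative charge. What sits on these atoms? C1 bears a phenyl ring. C7 bears two hydrogens and nothing else, so that end of the chain is a methylene end. N5 bears no group at all, only its two neighbours in the chain.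

Now the alkyne. C3 and C8 are joined by a triple bond. C3 bears a pyridine ring, attached through the ring carbon opposite the ring nitrogen. C8 bears one hydrogen.

Which end meets which? The labels tell you. C8, the carbon with the hydrogen, becomes bonded to C1, the carbon with the phenyl ring. C3, the carbon with the pyridine ring, becomes bonded to C7, the methylene carbon.

What do you get? Walk round the product: C1, N5, C7, C3, C8, and back to C1. That is a five-membered ring with one nitrogen in it. C3 and C8 are now joined by a double bond, and C1 and N5 are joined by a double bond as well. The formal charges on N5 and C7 are gone from the drawing. In the ring, C8 stands between the carbon with the phenyl ring and the carbon with the pyridine ring, and C7 stands between N5 and C3, still with its two hydrogens.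

Counted from the complex of the two partners, the energies are electronic, at B3LYP-D3(BJ)/def2-SVP in the gas phase; how far a bond has come is measured by the share made of its change in Wiberg bond order from end to end of the path. This step's barrier is 6.4 kcal/mol and its reaction energy -90.8 kcal/mol. The saddle point has C1-C8 at 2.33 Å (bond order 0.24) and C7-C3 at 2.70 Å (bond order 0.13). The 47 steps of its class, computed alike, have a median of 16% for how far the two forming bonds have come at the saddle point, and eight of ten lie between 14% and 20%; here it is 17% on the mean: this step lies inside that span. Of these steps the half with a reaction energy of -91.4 kcal/mol or under has its saddle points at a median of 16%, the other half at 17%: within a point of each other: in this class the two halves do not part; this step is of the less downhill half. Three classes computed alike, in the order of their median reaction energies, each with that median and with the median of how far the bonds have come at its saddle points: this step's own class, 47 steps: -91.4 kcal/mol, 16%; 245 steps of the kind a [2+2] cycloaddition of two ketenes to a 4-alkylidene beta-lactone (the diketene type): -30.7 kcal/mol, 33%; 215 steps of the kind a loss of dinitrogen from a 2,5-disubstituted tetrazole to a nitrile imine: +18.9 kcal/mol, 68%. Within 4 points of the median of this step's class: there lie eight of ten or more of its steps, and so much a next step of the class has to allow for.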